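Let us write the groups down as drawn in `C/[C:4](O)=[C:5](/O)[C:2](C)(C)[OH:1]>>C[C:4](O)([OH:1])[C:5](O)=[C:2](C)C`. C2 carries two methyl groups and the hydroxyl oxygen O1. Its neighbour C5 carries a hydroxyl group and is double-bonded to C4. On C4 we find a methyl group and a second hydroxyl group. Reading across the arrow, O1 moves from C2 to C4: C4-O1 forms and C2-O1 breaks, while C5-C4 drops to a single bond and C2-C5 rises to a double bond.

We start with what a forecaster made of these structures alone. The forecaster reasoned that positive charge would spread over C2, C5 and C4 as C2-O1 stretched. The two methyl groups on C2 and the hydroxyl on C4 should steady that charge. It reasoned that this help would lower the barrier of the oxygen shift, and that the gas phase would offer the separated charge no support. The forecaster argued that C2-O1 should change before C4-O1 because the charged side would be well stabilized and the new bond must form at a carbon already bearing a hydroxyl. The forecaster judged that the transition state would be central, with the skeleton midway to its new shape. The forecaster expected one transition state, no intermediate and a path of one stage.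

Before we walk the path, we agree that energies are given in electronic energy at B3LYP-D3(BJ)/def2-SVP in the gas phase, unless something else is named, and a barrier is counted from the minimum at the reactant end of the path. We also fix our terms: the bond orders are of Wiberg's kind, in the IAO basis.

Where does the transition state lie? The transition state lies at 48% of the stretch of the path in which the bonds change. Our eyes go to O1 and its two carbons, C4 and C2: 48% into the stretch of the path in which the bonds change, the electronic energy at B3LYP-D3(BJ)/def2-SVP in the gas phase stands at 65.4 kcal/mol above the minimum at the reactant end of the path; C4-O1 is 2.28 Å long (bond order 0.28), C2-O1 is 2.31 Å long (0.29). The blind forecast that the transition state would be central holds: judged by how far the bond changes have come at the transition state, 49% on average (under 40% early, over 60% late), the transition state is central; the per cent of the stretch says where it lies on the way, which is another measure.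

Over this saddle the calculation finds a barrier in electronic energy above the minimum at the reactant end of the path at ωB97M-V/def2-TZVP//B3LYP-D3(BJ)/def2-SVP in the gas phase that comes to 66.3 kcal/mol. Beside it stands a barrier in electronic energy above the minimum at the reactant end of the path at B3LYP-D3(BJ)/def2-SVP in the gas phase that comes to 65.4 kcal/mol. The blind forecast of 40.0 kcal/mol for the barrier in electronic energy above the minimum at the reactant end of the path at B3LYP-D3(BJ)/def2-SVP in the gas phase lies 25.4 kcal/mol under the calculated value.

Do C2-O1 and C4-O1 change together or one after the other? The blind forecast that C2-O1 would change before C4-O1 along the path holds: along the path C2-O1 changes before C4-O1. For the two bonds, C2-O1 reaches half of its change at 34% of the stretch of the path in which the bonds change, and C4-O1 reaches half of its change at 65% of that stretch. On the shape of the path, the blind forecast that the path would run in one stage holds: the path has a single stage.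

Next we read C4-O1 and C2-O1 again: 74% into the stretch of the path in which the bonds change, the electronic energy at B3LYP-D3(BJ)/def2-SVP in the gas phase stands at 50.1 kcal/mol above the minimum at the reactant end of the path; C4-O1 is 1.93 Å long (bond order 0.61), C2-O1 is 2.52 Å long (0.09). At 74% of that stretch the path is not yet at its end: the energy there lies 56.6 kcal/mol above the minimum at the product end of the path. The calculation gives a reaction energy of -6.5 kcal/mol in electronic energy between the minima at the two ends of the path at B3LYP-D3(BJ)/def2-SVP in the gas phase.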